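What does the step `C[C:1]#[N+:5][C-:7](c1ccc(C#N)cc1)[CH:2]=[C:10](C)[CH3:4]>>C/[CH:1]=[N:5]/[C:7](c1ccc(C#N)cc1)=[CH:2]\[C:10](C)=[CH2:4]` do to its atoms and bonds, and what barrier does the calculation give for it?

H4-C1 has to form and H4-C4 has to break. The step drawn here, read from left to right, is a [1,6] shift of hydrogen from a methyl group, cis to the dipole on the far carbon of the vinyl group, to the nitrile carbon of a C-vinyl nitrile ylide, giving a 2-azatriene.

In the reactant, C1 carries a methyl group and is drawn with a triple bond to N5, which bears the formal positive charge. N5 is joined by a single bond to C7, which bears the formal negative charge. C7 has two further substituents: a phenyl ring with a cyano group para to C7, and the vinyl carbon C2. C2 carries one hydrogen and a double bond to C10. C10 carries two methyl groups, and the carbon of one of them is C4, which holds H4 among its three hydrogens. The chain between the two ends of the shift runs C4, C10, C2, C7, N5, C1: six atoms.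

In the product `[CH2:4]=[C:10](C)/[CH:2]=[C:7](\[N:5]=[CH:1]\C)c1ccc(C#N)cc1`, C1 bears the former H4 and a double bond to N5, and the formal charges are gone. C4-C10 rises to a double bond, and C4 is now a methylene end. C2-C7 rises to a double bond. C10-C2 drops to a single bond.

Counted from the reactant at its lowest located minimum: electronic energies, gas phase, geometries from B3LYP-D3(BJ)/def2-SVP throughout. This step's barrier is 15.3 kcal/mol at M06-2X/def2-TZVP and 14.3 kcal/mol at ωB97M-V/def2-TZVP: it moves by -1.0 kcal/mol. The median move among 166 steps of its class computed alike is -1.0 kcal/mol; the middle eight tenths reach from -1.5 kcal/mol to -0.7 kcal/mol: this step lies inside that span. The ωB97M-V/def2-TZVP barrier of a next step computed alike is estimated from its M06-2X/def2-TZVP barrier by adding the class's median, and 0.5 kcal/mol is the allowance: of the steps counted, eight of ten or more bear that out. By themselves this step's two barriers differ by 1.0 kcal/mol; the median puts the sum at 14.3 kcal/mol, a distance of 0.0 kcal/mol: within the allowance. This step is itself among the 166 steps counted.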